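On seeing `C(OC[CH:4]=[CH2:6])/[CH:2]=[CH:9]/[CH:7]=[CH2:3]`, the forecaster thought of a cycloaddition within one molecule. The drawn structures show what has to happen on the way to `C1OC[C@H:4]2[C@H:2]1[CH:9]=[CH:7][CH2:3][CH2:6]2`. The four carbons C3, C7, C9 and C2 make up a diene, and C4 and C6 make up an isolated alkene. C2 and C4 are joined through a chain of three atoms, a methylene group, the ether oxygen and a second methylene group. C2-C4 forms and C3-C6 forms. The product holds a six-membered carbon ring and a five-membered ring with the oxygen in it, joined along one shared bond. The path treated here is the trans one.

The forecaster reasoned that neither partner carries a group that would help the addition electronically. It reasoned that the barrier should therefore be like that of a plain diene with a plain alkene. The forecaster expected some relief in free energy because the two partners are already tied into one molecule, and it expected the short chain and the trans arrangement to take a part of that relief back. As to the geometry, the forecaster thought that the two new bonds should be unequal. It reasoned that the bond at the tethered end closes the smaller ring and should be the shorter one, while the bond at the free end should be the longer one. The forecaster pictured both bonds as partly made at the saddle point, so it expected a transition state about midway between reactant and product.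

The optimised saddle point is characterised by a single imaginary frequency of 472i cm-1. In that mode C3-C6 makes up 57% of the stretching of the two forming bonds in the imaginary mode, and C2-C4 makes up 43% of the stretching of the two forming bonds in the imaginary mode. The geometry comes next, starting at the free end of the diene. The structure has C3-C6 at 2.32 Å at the transition state. On this distance, the forecast of 2.32 Å for C3-C6 is exactly the calculated value and counts as a hit. The tethered end is the other place to look. There the calculation finds C2-C4 at 2.18 Å. The forecast of 2.18 Å for C2-C4 is exactly the calculated value and counts as a hit. Set side by side, C2-C4 at the transition state, 2.18 Å, is shorter than C3-C6, 2.32 Å. When the path has reached the bicyclic ether, it shows C3-C6 at 1.54 Å at the product end of the path and C2-C4 at 1.53 Å.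

Distances say where the atoms stand; how much bonding exists between them is a separate question. For what comes now, the bond orders are of Wiberg's kind, in the IAO basis and the charges are IAO charges, at B3LYP-D3(BJ)/def2-SVP. The two new contacts carry a bond order of 0.35 for C3-C6 at the transition state and a bond order of 0.35 for C2-C4. Within the diene, the former double bonds show a bond order of 1.54 for C3-C7 and a bond order of 1.48 for C9-C2. The middle bond of the diene has a bond order of 1.37 for C7-C9, and the alkene has a bond order of 1.53 for C6-C4. The charges on the four bonding carbons can be followed from the reactant. At the free end, the analysis gives C3 with a charge of -0.28 e at the reactant end of the path and C3 with a charge of -0.26 e at the transition state. Its partner in the alkene shows C6 with a charge of -0.29 e at the reactant end of the path and C6 with a charge of -0.29 e at the transition state. Measured against the whole change, the two forming bonds have made 35% of their change in bond order on average. As to the place of the saddle point between the two ends, the blind forecast that the transition state would be central does not hold: the transition state is early.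

What remains is the energy. The convention is this: barriers are counted from the reactant at its lowest located minimum; unless something else is named they are given in free energy (low modes after Grimme, 1 atm), in the gas phase, at ωB97M-V/def2-TZVP//B3LYP-D3(BJ)/def2-SVP. The ring closure comes with a -30.3 kcal/mol reaction energy in free energy (low modes after Grimme, 1 atm) between the separate, relaxed molecules of the two sides at ωB97M-V/def2-TZVP//B3LYP-D3(BJ)/def2-SVP in the gas phase. A surrounding medium can be tried on the same structures: going from the gas phase to the SMD (solvation model based on density) continuum model of toluene at B3LYP-D3(BJ)/def2-SVP, in electronic energy, moves the barrier, counted from the reactant at its lowest located minimum, by 0.0 kcal/mol, which counts as about the same. For the polar medium, going from the gas phase to the SMD (solvation model based on density) continuum model of acetonitrile at B3LYP-D3(BJ)/def2-SVP, in electronic energy, moves the barrier, counted from the reactant at its lowest located minimum, by 0.1 kcal/mol, which counts as about the same. The climb to the saddle point is a barrier of 29.4 kcal/mol in free energy (low modes after Grimme, 1 atm) above the reactant at its lowest located minimum at ωB97M-V/def2-TZVP//B3LYP-D3(BJ)/def2-SVP in the gas phase. Against this value, the blind forecast of 31.0 kcal/mol for the barrier in free energy (low modes after Grimme, 1 atm) above the reactant at its lowest located minimum at ωB97M-V/def2-TZVP//B3LYP-D3(BJ)/def2-SVP in the gas phase lies 1.6 kcal/mol over the calculated value and counts as a hit.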